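`c1ccc(C[C@@H:5]([O:6][CH:2]=[CH2:4])[CH:9]=[CH2:8])cc1>>c1ccc(C/[CH:5]=[CH:9]\[CH2:8][CH2:4][CH:2]=[O:6])cc1`

`c1cc([C@@H:5]([O:6][CH:2]=[CH2:4])[CH:9]=[CH2:8])ccn1>>c1cc(/[CH:5]=[CH:9]\[CH2:8][CH2:4][CH:2]=[O:6])ccn1`

Taken from left to right as drawn, each of the two reactions is a Claisen-type [3,3]-sigmatropic rearrangement of an allyl vinyl or allyl aryl ether, sulfide or amine.

Both members share one labelled core. On the left-hand side of each stands an ether: O6 links C5 to the vinyl unit of C2 and C4, and C5 also carries a second vinyl unit, with the double bond between C9 and C8. On the right-hand side of each stands an open-chain aldehyde, its chain reading O6, C2, C4, C8, C9, C5. In both members, C4-C8 forms and O6-C5 breaks. C2-O6 rises to a double bond, the aldehyde carbonyl. C5-C9 rises to a double bond. C4-C2 drops to a single bond. C9-C8 drops to a single bond. The one group changed is the substituent on C5: a benzyl group in the benzyl member, a 4-pyridyl group in the 4-pyridyl member. On the left-hand side this group sits on C5, an atom whose bonds change, and on the right-hand side it sits on C5 again, now a carbon of the double bond to C9. In the benzyl member a methylene carbon stands between C5 and the phenyl ring. In the 4-pyridyl member a ring carbon is bonded to C5 directly, and the ring nitrogen stands opposite that carbon.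

Neither the kind of energy nor the level changes: each number is an electronic reaction energy at B3LYP-D3(BJ)/def2-SVP; the four numbers rest on the structures optimised in the gas phase; lower means more negative or less positive, and a lower member is named only where the two differ by more than 1.0 kcal/mol; for both members the reaction energy is taken between the reactant and the product, each at its lowest located minimum, right-hand side less left-hand side.

The reaction energies in the gas phase are -18.1 kcal/mol (the benzyl member) and -18.9 kcal/mol (the 4-pyridyl member); with a difference of 0.8 kcal/mol no lower member is named.

For the reaction energy in a conductor-like polarizable continuum model of toluene the calculation returns -18.5 kcal/mol for the benzyl member and -20.0 kcal/mol for the 4-pyridyl member; the difference comes to 1.5 kcal/mol, and the lower value belongs to the 4-pyridyl member.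

The difference, the 4-pyridyl member's reaction energy less the benzyl member's, is itself a reaction energy: that of a formal exchange, the 4-pyridyl member's reaction run forwards and the benzyl member's run backwards.

Putting the conductor-like model of toluene in place of the gas phase shifts the benzyl member's reaction energy by -0.4 kcal/mol and the 4-pyridyl member's by -1.1 kcal/mol: the difference goes from -0.8 kcal/mol to -1.5 kcal/mol, a change of 0.7 kcal/mol.

For 1,477 counted pairs from 1,515 reactions of the class, the median shift of a reaction energy is 0.6 kcal/mol in size, the median change of a difference 0.3 kcal/mol; eight in ten differences change by 0.6 kcal/mol or less; ranking is possible in the gas phase for 1,083 pairs: in the conductor-like model of toluene the ranking comes out the same in 1,015, opposite in none, too close to call in 68; the pairs counted for the class include this pair.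

Looking ahead to the next pair of this class, estimate the difference in the conductor-like model of toluene by the one in the gas phase; eight times out of ten the two lie within 0.6 kcal/mol; in 1,015 of the 1,083 ranked pairs the lower member stays the same; a difference changes by 0.3 kcal/mol in the median, a reaction energy on its own shifts by 0.6 kcal/mol: at least twice as much; the counts compare one setting with the other and give no verdict on the continuum model.

This pair: a change of 0.7 kcal/mol in the difference, outside the 0.6 kcal/mol that covers eight pairs in ten; and a ranking is possible in the conductor-like model of toluene (the 4-pyridyl member lower) but not in the gas phase.

How often such an estimate holds was counted on some computed cases of the class; for further cases it may hold less often.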